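Benzyl in place of ethyl on the amino nitrogen: what does that one swap do to the barrier of this ring closure, and to its transition state?

Benzyl member first: `[CH:5]#[N+:2][NH-:9].CN(Cc1ccccc1)[C:4]#[N:8]>>CN(Cc1ccccc1)[c:4]1[nH:9][n:2][cH:5][n:8]1`. The ethyl member differs in that one group: `[CH:5]#[N+:2][NH-:9].CCN(C)[C:4]#[N:8]>>CCN(C)[c:4]1[nH:9][n:2][cH:5][n:8]1`. The shared partner is `[CH:5]#[N+:2][NH-:9]`, a chain of C5, N2 and N9, drawn with a positive charge on N2 and a negative charge on N9. The other molecule carries a cyano group, C4 and N8, on a nitrogen that also holds a methyl group. Two bonds form, C5-N8 and N9-C4, and a ring of five atoms closes.

Where is the change? The varied group hangs on the nitrogen next to C4. Neither the group nor that nitrogen gains or loses a bond, while C4 gains one. Does the barrier move at all? Does either new bond feel the swap at the transition state? Does the end of the step shift?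

Energies now. Unless something else is named, an energy here is an electronic energy at ωB97M-V/def2-TZVP on geometries from B3LYP-D3(BJ)/def2-SVP in the gas phase, and a barrier is counted from the separated molecules. In the calculation, going from the ethyl member to the benzyl member raises the barrier in electronic energy above the separated molecules at ωB97M-V/def2-TZVP//B3LYP-D3(BJ)/def2-SVP in the gas phase by 1.3 kcal/mol, from 6.9 kcal/mol to 8.2 kcal/mol.

On to the transition states. The group stands on the nitrogen next to C4. The bond to ask about next is N9-C4. How long is it at each saddle point? N9-C4 at the transition state of the ethyl member, 2.77 Å, is longer than that bond at the transition state of the benzyl member, 2.73 Å.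

The bond orders are of Wiberg's kind, in the IAO basis, at B3LYP-D3(BJ)/def2-SVP. Now C5-N8, and the progress of both new bonds: the two members are about the same in the C5-N8 distance, the share of its change in bond order that C5-N8 has made and the share of its change in bond order that N9-C4 has made, all at the transition state.

Which bond has got further within each member? At the transition state of the ethyl member, C5-N8 is further along than N9-C4. C5-N8 is further along than N9-C4 at the transition state of the benzyl member.

And where on the path does each saddle point sit? The transition state is early in both members.

Where does the step end? As computed, the reaction energy in electronic energy between the separate, relaxed molecules of the two sides at ωB97M-V/def2-TZVP//B3LYP-D3(BJ)/def2-SVP in the gas phase for the ethyl member, -88.4 kcal/mol, and that for the benzyl member, -88.7 kcal/mol, are about the same.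

And the barrier from the method that built the geometries? Here the calculation finds that the barrier in electronic energy above the separated molecules at B3LYP-D3(BJ)/def2-SVP in the gas phase for the ethyl member, 3.7 kcal/mol, and that for the benzyl member, 3.8 kcal/mol, are about the same.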